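As drawn in `C1(=O)c2c(CC[C:3]1=[CH2:4])cc(OC)c(c2)OC.C[C:2](C)C>>[CH2:4]([C:3]1C(c2cc(OC)c(cc2CC1)OC)=O)[C:2](C)(C)C`, C4 is a methylene carbon doubly bonded to the ring carbon C3, and C3 stands next to the ketone carbonyl group of the six-membered ring. C2 is the radical centre of the tert-butyl radical and carries three methyl groups. The bond C4-C2 forms, C4-C3 drops to a single bond, and the product has its radical centre on C3. The drawing shows an attack of a carbon radical on the methylene end of an alkene that bears a carbonyl group.

From these structures the forecaster judged the tert-butyl radical to be strongly nucleophilic and the alkene to be electron-poor through its ketone. The forecaster expected polar charge transfer from radical to alkene to lower the barrier. The new radical centre should be tertiary and conjugated with the carbonyl group, so the step should be clearly exothermic. The forecaster reasoned that strong exothermicity and favourable polarity would give an early transition state with a long forming bond. The forecaster thought that dispersion contact with the large planar aromatic partner would place the reference arrangement below the separated partners. That stabilisation would be partly given up at the transition state, which should raise the apparent barrier.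

The two changing bonds come next: the computed structure has C4-C2 measuring 2.38 Å in the transition state, beside a C4-C3 separation of 1.35 Å in the transition state. The guess of 2.35 Å for C4-C2 came out 0.03 Å too short. The alkene bond of the reactant appears as C4-C3 at 1.33 Å in the path's first minimum. The radical formed in the step has C4-C3 measuring 1.49 Å at the path's product end, with C4-C2 of length 1.55 Å in the path's last minimum.

Energies complete the picture: gas-phase electronic energy is meant, measured from the two partners' complex. OrbMol v2 (a neural network potential) yielded the energies and geometries. The climb comes out as a barrier of 1.7 kcal/mol. The blind forecast of 5.5 kcal/mol for the barrier lay 3.8 kcal/mol too high. For the step as a whole, the computation returns a -30.4 kcal/mol reaction energy, from start to end of the path. The barrier starts from one conformer and arrangement of the partners, and a lower one may exist. The potential approximates ωB97M-V/def2-TZVPD.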